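Where along its path does the saddle point of the step `O=C(C(F)(F)F)/[CH:4]=[CH:2]\[O:5][CH2:6][C:3]#[CH:8]>>O=C(C(F)(F)F)[C@H:4]([CH:8]=[C:3]=[CH2:6])[CH:2]=[O:5]` lie, and how does it stand among the steps of its own class?

C4-C8 has to form and O5-C6 has to break. The step drawn here, read from left to right, is a propargyl Claisen-type [3,3]-sigmatropic rearrangement to an allene.

The reactant is an open chain. A ketone carbon carrying a trifluoromethyl group is bonded to C4, and C4 is joined by a double bond to C2. C2 is bonded to the ether oxygen O5, O5 to the methylene carbon C6, and C6 to C3, which is joined by a triple bond to the terminal carbon C8.

Reactant and product are isomers, and every hydrogen stays on its carbon. Besides the one bond that forms and the one that breaks, four bonds change their order. C2-O5 rises to a double bond, and C2 with O5 is the formyl group of the product. C4-C2 drops to a single bond. C6-C3 rises to a double bond. C3-C8 goes from a triple to a double bond. O5 stays on C2 and leaves C6, while C8 becomes the atom bonded to C4. In the product, C6 is the methylene end of the allene, C3 is its central carbon, and C8 is its other end.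

C4 is a stereocentre in the product as drawn. It bears one hydrogen, the ketone carbon, the formyl carbon C2 and the allene carbon C8.

As for the groups at the reacting atoms, C4 bears one hydrogen and the ketone carbon, with the trifluoromethyl group on that ketone carbon, one bond away from C4. C2 bears one hydrogen, C6 two hydrogens and C8 one hydrogen. C3 and O5 carry nothing beyond their bonds within the reacting chain. At the saddle point the reacting atoms C4, C2, O5, C6, C3 and C8 form a ring of six atoms, and the ketone carbonyl group is s-cis to the reacting C4-C2 double bond.

At B3LYP-D3(BJ)/def2-SVP in the gas phase: electronic energies, counted from the minimum at the reactant end of the path; a bond's progress is the share made of its change in Wiberg bond order between the path's two ends. 27.4 kcal/mol is the barrier, -15.5 kcal/mol the reaction energy. At the saddle point C4-C8 measures 2.20 Å (bond order 0.32) and O5-C6 measures 1.86 Å (bond order 0.46). The 150 steps of its class, computed alike, have a median of 39% for how far the two forming and breaking bonds have come at the saddle point, and eight of ten lie between 32% and 40%; here it is 41% on the mean: this step lies at the upper edge of that span, within a point of its end. Up to a reaction energy of -23.1 kcal/mol, their median, these steps make up the more downhill half, with saddle points at a median of 37%; the other half at 40%: in this class the bonds have come less far at the saddle points of the more downhill steps; this step is of the less downhill half. Three classes computed alike, in the order of their median reaction energies, each with that median and with the median of how far the bonds have come at its saddle points: 68 steps of the kind a 1,3-dipolar cycloaddition of a nitrile oxide to a thiocarbonyl group: -35.1 kcal/mol, 23%; this step's own class, 150 steps: -23.1 kcal/mol, 39%; 218 steps of the kind a [1,5]-sigmatropic shift of a silyl group around a cyclopentadiene ring: +1.8 kcal/mol, 51%. On a next step of this step's class allow for 7 points to either side of the class's median: eight of ten or more of its steps lie within that; less far the more downhill that next step is. At the more reliable ωB97M-V/def2-TZVP the median reaction energy for the 1,3-dipolar cycloaddition of a nitrile oxide to a thiocarbonyl group would be about -45 kcal/mol in place of -35.1 kcal/mol.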